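`FC(F)(F)Oc1cn[c:9]([N:2]=[N+:8]=[N-:1])[n:3]c1`

One new bond has to be made, N3-N1, and nothing has to be broken outright: N3, a nitrogen of the ring, bonds to N1, the terminal nitrogen of the azide, and the ring closes. In the same step C9-N2 gains double-bond character, and N8-N1, drawn as a double bond in the azide, ends up as a bond inside the new ring.

The starting material is `FC(F)(F)Oc1cn[c:9]([N:2]=[N+:8]=[N-:1])[n:3]c1`, a pyrimidine ring that carries two groups. The azide chain sits on C9, the ring carbon between the two ring nitrogens, and N3 is one of those nitrogens. The chain runs from N2 through N8 to N1, with a formal plus charge on N8 and a formal minus charge on N1. N2 is joined to C9 by a single bond as drawn. The trifluoromethoxy group is attached through its oxygen to the ring carbon opposite C9, and a ring carbon bearing hydrogen stands on each side of it. One of those carbons is the other neighbour of N3. The second ring nitrogen is the other neighbour of C9, and it bears no group.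

The product is `FC(F)(F)Oc1cn[c:9]2[n:2][n:8][n:1][n:3]2c1`, with the same atoms as the starting material and no formal charges as drawn. It has a five-membered ring of four nitrogens and one carbon, fused along one edge to the six-membered ring. C9 and N3 are the two atoms shared by the rings, and N3 now has three ring neighbours: C9, N1 and the carbon bearing hydrogen. The azide chain has become part of the new ring, with N2, N8 and N1 all in it. The trifluoromethoxy group stays on its carbon, opposite C9, and the second ring nitrogen stays next to C9.

For this reaction's class there is a card, counted over 38 reactions that we computed ourselves; as drawn, each is an azide-tetrazole ring closure, and each has a path that joins its two ends; all of them start from a 2-azidopyrimidine with a group at position 5. A barrier counts from the minimum at the reactant end of the path; all energies are electronic, at ωB97M-V/def2-TZVP//B3LYP-D3(BJ)/def2-SVP in the gas phase. The card's barriers have a median of 24.2 kcal/mol; eight of ten lie between 23.9 kcal/mol and 24.5 kcal/mol. The card's test on itself: each member is left out in turn and given the median of the others; the mean absolute error is 0.2 kcal/mol, and 100% of the estimates lie within two kcal/mol. The card's estimate for this reaction, made without it, comes to 24.1 kcal/mol. The barrier from the calculation itself is 25.0 kcal/mol. Among the card's barriers this one lies over the upper end of the span that holds eight of ten. At 0.9 kcal/mol too low, the estimate's miss is larger than the card's mean error of 0.2 kcal/mol. At the saddle point, N3-N1 measures 1.93 Å to 1.94 Å in eight of ten of the card's reactions, 1.93 Å by the card's estimate and 1.92 Å in the calculation. By how far its bonds have changed, this is a central transition state.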